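`C[N+:9](C)(C)[N-:6][C:4](=[O:5])[CH2:1]c1ccccc1F`

Let me read the structures. N9 carries three methyl groups and a formal plus charge. Its neighbour N6 carries a formal minus charge and is bonded to C4. C4 is an acyl carbon with O5 as its carbonyl oxygen. C1 is a methylene group between C4 and a benzene ring, and that ring has a fluorine on the carbon next to the point of attachment.

The step as drawn is `C[N+:9](C)(C)[N-:6][C:4](=[O:5])[CH2:1]c1ccccc1F>>C[N:9](C)C.Fc1ccccc1[CH2:1][N:6]=[C:4]=[O:5]`.

As drawn, from left to right, this step is a Curtius-type rearrangement of an N-acyl aminimide, the carbon group passing from the acyl carbon to nitrogen as the tertiary amine leaves.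

I count the changes. C1-N6 forms. C1-C4 breaks. N6-N9 breaks. C4-N6 rises to a double bond. One molecule goes in and two come out: the amine `CN(C)C` and the cumulated `O=C=NCc1ccccc1F`.

Now my questions. How high is the saddle point? From which minimum do I count? How much does the number move with the method? What happens once a continuum surrounds the molecule?

I need a convention for the energy, and I fix it now. The setting, unless another is named: electronic energy, ωB97M-V/def2-TZVP//B3LYP-D3(BJ)/def2-SVP, the gas phase, with a barrier measured from the reactant at its lowest located minimum.

The calculation gives a 36.9 kcal/mol barrier above the reactant at its lowest located minimum, in electronic energy at ωB97M-V/def2-TZVP//B3LYP-D3(BJ)/def2-SVP in the gas phase.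

Next, the starting point. There is one reactant here, and the path has a minimum at its reactant end, which is a zero of its own. For that zero I write down a 36.9 kcal/mol barrier above the minimum at the reactant end of the path, in electronic energy at ωB97M-V/def2-TZVP//B3LYP-D3(BJ)/def2-SVP in the gas phase.

Now the method. I keep all three geometries and change only the energy calculation on them. With the saddle point and the minima on both sides kept as optimised at B3LYP-D3(BJ)/def2-SVP, the barrier in electronic energy above the reactant at its lowest located minimum in the gas phase comes to 31.2 kcal/mol at B3LYP-D3(BJ)/def2-SVP, 28.4 kcal/mol at B3LYP-D3(BJ)/def2-TZVP, 37.3 kcal/mol at M06-2X/6-311+G(d,p), 35.7 kcal/mol at ωB97X-D/def2-TZVP and 36.9 kcal/mol at ωB97M-V/def2-TZVP.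

I take the shifts one at a time, each against the level that made the geometry. With B3LYP-D3(BJ)/def2-SVP as the reference, B3LYP-D3(BJ)/def2-TZVP//B3LYP-D3(BJ)/def2-SVP gives a barrier, counted from the reactant at its lowest located minimum, that is 2.8 kcal/mol lower, in electronic energy in the gas phase. On to the next method. With B3LYP-D3(BJ)/def2-SVP as the reference, M06-2X/6-311+G(d,p)//B3LYP-D3(BJ)/def2-SVP gives a barrier, counted from the reactant at its lowest located minimum, that is 6.1 kcal/mol higher, in electronic energy in the gas phase. One more remains. With B3LYP-D3(BJ)/def2-SVP as the reference, ωB97X-D/def2-TZVP//B3LYP-D3(BJ)/def2-SVP gives a barrier, counted from the reactant at its lowest located minimum, that is 4.5 kcal/mol higher, in electronic energy in the gas phase.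

Last come the continuum models, two for each solvent. I start with the first solvent. The barrier, counted from the reactant at its lowest located minimum, rises by 2.9 kcal/mol on the way from the gas phase into a conductor-like polarizable continuum model of toluene, at B3LYP-D3(BJ)/def2-SVP, in electronic energy, and the barrier, counted from the reactant at its lowest located minimum, rises by 2.3 kcal/mol on the way from the gas phase into the SMD (solvation model based on density) continuum model of toluene, at B3LYP-D3(BJ)/def2-SVP, in electronic energy. Then I turn to the second solvent. The barrier, counted from the reactant at its lowest located minimum, rises by 5.3 kcal/mol on the way from the gas phase into a conductor-like polarizable continuum model of acetonitrile, at B3LYP-D3(BJ)/def2-SVP, in electronic energy, and the barrier, counted from the reactant at its lowest located minimum, rises by 5.2 kcal/mol on the way from the gas phase into the SMD (solvation model based on density) continuum model of acetonitrile, at B3LYP-D3(BJ)/def2-SVP, in electronic energy.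

Where does the step lead? The step shows a reaction energy of -26.3 kcal/mol between the minima at the two ends of the path, in electronic energy at B3LYP-D3(BJ)/def2-SVP in the gas phase. It also shows a reaction energy of -21.3 kcal/mol between the minima at the two ends of the path, in electronic energy at ωB97M-V/def2-TZVP//B3LYP-D3(BJ)/def2-SVP in the gas phase.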